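`COc1ccccc1[C:3](=O)[O:9]/[CH:7]=[CH:6]\[C:1](C)=[O:4]>>COc1ccccc1[C:3](=O)[O:4]/[C:1](C)=[CH:6]\[CH:7]=[O:9]`

`CC(=O)c1ccc([C:3](=O)[O:9]/[CH:7]=[CH:6]\[C:1](C)=[O:4])cc1>>CC(=O)c1ccc([C:3](=O)[O:4]/[C:1](C)=[CH:6]\[CH:7]=[O:9])cc1`

The two reactions shown share their class: either one, taken from left to right as drawn, is a 1,5-shift of an acyl group between the two oxygens of an enol ester of a 1,3-dicarbonyl compound.

Both reactions share one chain of five atoms, O9, C7, C6, C1 and O4, with a methyl group on C1 and a hydrogen on each of C6 and C7, and in both the acyl carbon C3 is the atom that changes partner. On the left-hand side of each reaction stands an enol ester with the acyl group on O9 and a methyl ketone at C1. On the right-hand side stands an isomer of it, again an enol ester, now with the acyl group on O4 and an aldehyde at C7.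

The bonds that change are the same for both members. O4-C3 forms and O9-C3 breaks. C1-C6 rises to a double bond, and so does C7-O9. O4-C1 drops to a single bond, and C6-C7 drops to a single bond.

The one group that is changed is the aryl group on C3, and it is bonded to C3 on both sides of each reaction, directly on an atom whose bonds change. In the 2-methoxyphenyl member, the methoxy group stands on the ring carbon next to the one bonded to C3. In the 4-acetylphenyl member, the acetyl group stands on the ring carbon opposite the one bonded to C3.

Either member's reaction energy is a difference between the reactant and the product, each at its lowest located minimum: right-hand side less left-hand side; gas phase and electronic energy are common to the four reaction energies; the same structures, those optimised at B3LYP-D3(BJ)/def2-SVP, are used at both levels; a difference of 1.0 kcal/mol or less is too close to call; above that, the lower reaction energy is the more negative or less positive one.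

At B3LYP/def2-SVP the 2-methoxyphenyl member shows a reaction energy of 2.9 kcal/mol, the 4-acetylphenyl member one of 4.6 kcal/mol; the 2-methoxyphenyl member's reaction energy is the lower of the two, by 1.7 kcal/mol.

The 2-methoxyphenyl member has a reaction energy of 2.9 kcal/mol at B3LYP-D3(BJ)/def2-SVP, the 4-acetylphenyl member one of 3.5 kcal/mol: a difference of 0.6 kcal/mol, too close to call.

The difference, the 4-acetylphenyl member's reaction energy less the 2-methoxyphenyl member's, is itself a reaction energy: that of a formal exchange, the 4-acetylphenyl member's reaction run forwards and the 2-methoxyphenyl member's run backwards.

The shifts from B3LYP/def2-SVP to B3LYP-D3(BJ)/def2-SVP are 0.0 kcal/mol (the 2-methoxyphenyl member) and -1.1 kcal/mol (the 4-acetylphenyl member); with its sign, the difference is +1.7 kcal/mol before and +0.6 kcal/mol after the change, 1.1 kcal/mol apart.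

In this class, where 311 pairs of 235 reactions are counted, signs aside, the median is 0.6 kcal/mol for a reaction energy's shift and 0.3 kcal/mol for a difference's change, and 1.0 kcal/mol bounds the change in eight pairs out of ten; a lower member can be named at B3LYP/def2-SVP in 104 pairs: at B3LYP-D3(BJ)/def2-SVP the same member is lower in 61, the other in 2, and the call is too close in 41; that count includes this pair.

For one more pair from the class, no correction is applied: the difference at B3LYP/def2-SVP is taken over at B3LYP-D3(BJ)/def2-SVP, and eight times out of ten that misses by 1.0 kcal/mol or less; of the 104 ranked pairs the ranking survives in 61; single reaction energies are shifted at least twice as much, 0.6 kcal/mol against 0.3 kcal/mol in the median; agreement between the two settings is counted; the accuracy of either level is a separate matter.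

For this pair the rule is off by 1.1 kcal/mol, a miss outside the 1.0 kcal/mol that covers eight pairs in ten; the 2-methoxyphenyl member lies lower at B3LYP/def2-SVP, while at B3LYP-D3(BJ)/def2-SVP no lower member can be named.

How often such an estimate holds was counted on some computed cases of the class; for further cases it may hold less often.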